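Question: chloroketene and methylcyclopropene can join to a four-membered ring in two orientations; which orientation has which barrier, and what sets the two transition states apart?

Begin with the drawn structures. In the ketene `O=[C:8]=[CH:2]Cl` the carbon C8 sits between the oxygen and C2, and C2 bears the chlorine and one hydrogen. In the alkene `C[C:3]1=[CH:7]C1` the double bond C3-C7 is part of a three-membered ring; C3 bears the methyl group and C7 bears only a hydrogen. The two ends of each partner are therefore different, and two orientations are possible. On path 1, C8-C3 forms and C2-C7 forms, giving `C[C@:3]12C[C@H:7]1[C@H:2](Cl)[C:8]2=O`, in which the carbonyl carbon is attached to the methyl-bearing carbon. On path 2, C8-C7 forms and C2-C3 forms, giving `C[C@@]12C[C@@H]1C(=O)[C@H]2Cl`, in which the chlorine-bearing carbon is attached to the methyl-bearing carbon. In both products a new four-membered ring shares an edge with the three-membered ring.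

From the structures alone, the forecaster reasoned that the central ketene carbon would make the decisive contact with one alkene carbon. It reasoned that this contact should push partial positive charge onto the other alkene carbon. The forecaster thought that the methyl-bearing carbon would carry such charge better than the bare methine. The forecaster expected that path 2 would have the lower barrier, and it guessed a definite gap between the two.

A word on conventions: energies are given in electronic energy at ωB97M-V/def2-TZVP//B3LYP-D3(BJ)/def2-SVP in the gas phase, unless something else is named, and a barrier is counted from the separated molecules. On the question of which barrier lies below the other, the blind forecast that path 2 would have the lower barrier holds: the barrier in electronic energy above the separated molecules at ωB97M-V/def2-TZVP//B3LYP-D3(BJ)/def2-SVP in the gas phase on path 2, 10.2 kcal/mol, is lower than that on path 1, 15.8 kcal/mol. As to the size of the difference, the blind forecast of 3.0 kcal/mol for the gap by which path 2 would lie below the other, both barriers taken in electronic energy above the separated molecules at ωB97M-V/def2-TZVP//B3LYP-D3(BJ)/def2-SVP in the gas phase, came out 2.6 kcal/mol too small.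

The comparison of the two barriers can now be stated from the common zero: the barrier in electronic energy above the separated molecules at ωB97M-V/def2-TZVP//B3LYP-D3(BJ)/def2-SVP in the gas phase of path 2 lies 5.6 kcal/mol below that of path 1. In the calculation, path 2 is favoured over path 1, of the paths computed. The products give no handle on this difference, as far as their energies go: the reaction energy in electronic energy between the separate, relaxed molecules of the two sides at ωB97M-V/def2-TZVP//B3LYP-D3(BJ)/def2-SVP in the gas phase on path 1, -59.5 kcal/mol, and that on path 2, -59.6 kcal/mol, are about the same.

Next, the transition states themselves. For what follows, charges are IAO charges and bond orders are Wiberg bond orders in the IAO basis, at B3LYP-D3(BJ)/def2-SVP. Regarding position along the path, the transition state is early in both paths. Bond formation compares as follows: the mean share of their change in bond order that the two forming bonds have made at the transition state of path 2, 28%, is smaller than that at the transition state of path 1, 38%. Within each saddle point the two new bonds are unequal: at the transition state of path 1, C8-C3 is further along than C2-C7, and C8-C7 is further along than C2-C3 at the transition state of path 2. The optimised saddle points show a synchronicity of 0.43 at the transition state of path 1 and a synchronicity of 0.48 at the transition state of path 2.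

Then the charges on the alkene carbons. Path 1 has C3 with a charge of 0.03 e at the transition state of path 1 and C7 with a charge of -0.02 e. Path 2 has C3 with a charge of 0.12 e at the transition state of path 2 and C7 with a charge of -0.15 e. On the ketene side, the charge on C2 at the transition state of path 1, -0.29 e, and that at the transition state of path 2, -0.31 e, are about the same.

Which charge on the central ketene carbon goes with which barrier?

In this pair the lower barrier in electronic energy above the separated molecules at ωB97M-V/def2-TZVP//B3LYP-D3(BJ)/def2-SVP in the gas phase goes with the more positive charge on C8 at the transition state.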